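`C/[CH:5]=[CH:7]\[CH:2]=[CH2:8].CCC/[CH:9]=[N:3]/C`

Six atoms make up the ring in which the bonds change: C5, C7, C2 and C8 from one molecule, C9 and N3 from the other. The step as drawn: `C/[CH:5]=[CH:7]\[CH:2]=[CH2:8].CCC/[CH:9]=[N:3]/C>>CCC[C@@H:9]1[C@@H:5](C)[CH:7]=[CH:2][CH2:8][N:3]1C`. The step drawn here, read from left to right, is a hetero-Diels-Alder reaction of a diene with a heterodienophile.

Reading the drawing: C8 is the methylene end of the diene and C5 carries a methyl group; C9 carries the propyl group and N3 a methyl group. Two bonds form, C5-C9 and C8-N3. C9-N3 drops to a single bond, C5-C7 and C2-C8 drop to single bonds too, and C7-C2 rises to a double bond. The product is a six-membered ring with one remaining double bond, and C5 and C9 are now stereocentres. In the calculation the saddle point is the endo one, with propyl as the reference group.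

Open questions for these notes: how high is this saddle point? Which starting point is meant when a barrier is quoted? How far does the number move when the geometries stay and only the level of theory changes? Where does the step end?

Start with the convention: unless the sentence names something else, read every energy as electronic energy at ωB97M-V/def2-TZVP on geometries from B3LYP-D3(BJ)/def2-SVP in the gas phase and every barrier as measured from the separated molecules. The step faces a 35.1 kcal/mol barrier in electronic energy above the separated molecules at ωB97M-V/def2-TZVP//B3LYP-D3(BJ)/def2-SVP in the gas phase.

Next, the zero. Two partners can start apart or from the complex that they form, and that minimum at the reactant end of the path is a starting point of its own. From there the calculation gives a 37.5 kcal/mol barrier in electronic energy above the complex of the two partners at ωB97M-V/def2-TZVP//B3LYP-D3(BJ)/def2-SVP in the gas phase.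

Now the distance between the two zeros, on the level that made the geometries. Counted from the complex of the two partners the barrier in electronic energy at B3LYP-D3(BJ)/def2-SVP in the gas phase is 3.6 kcal/mol higher than counted from the separated molecules. One caution: in a basis of this size each partner borrows the other's basis functions once the two are close, which lowers the complex and the transition state by a few kcal/mol against the separated molecules (basis-set superposition).

On to the level of theory. One set of structures serves throughout, and only the method used for the energy changes. With the saddle point and the minima on both sides kept as optimised at B3LYP-D3(BJ)/def2-SVP, the barrier in electronic energy above the separated molecules in the gas phase comes to 28.3 kcal/mol at B3LYP-D3(BJ)/def2-SVP, 26.7 kcal/mol at PBE0-D3(BJ)/def2-SVP, 29.9 kcal/mol at PBE0-D3(BJ)/def2-TZVP, 34.0 kcal/mol at ωB97X-D/6-311+G(d,p) and 35.1 kcal/mol at ωB97M-V/def2-TZVP.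

Each of the others can also be read against the level of the geometries. Against that reference, from B3LYP-D3(BJ)/def2-SVP to PBE0-D3(BJ)/def2-SVP//B3LYP-D3(BJ)/def2-SVP the barrier, counted from the separated molecules, falls by 1.6 kcal/mol; both barriers are in electronic energy in the gas phase. The next comparison has the same reference: from B3LYP-D3(BJ)/def2-SVP to PBE0-D3(BJ)/def2-TZVP//B3LYP-D3(BJ)/def2-SVP the barrier, counted from the separated molecules, rises by 1.6 kcal/mol; both barriers are in electronic energy in the gas phase. Then there is the third case, where from B3LYP-D3(BJ)/def2-SVP to ωB97X-D/6-311+G(d,p)//B3LYP-D3(BJ)/def2-SVP the barrier, counted from the separated molecules, rises by 5.7 kcal/mol; both barriers are in electronic energy in the gas phase.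

Last question, the end of the path. The path shows a -23.9 kcal/mol reaction energy in electronic energy between the minima at the two ends of the path at B3LYP-D3(BJ)/def2-SVP in the gas phase. The step has a -25.8 kcal/mol reaction energy in electronic energy between the minima at the two ends of the path at ωB97M-V/def2-TZVP//B3LYP-D3(BJ)/def2-SVP in the gas phase.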